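`Br[C:5]#[N+:1][O-:7].c1coc([CH:3]=[S:4])n1`

Five atoms make up the ring in which the bonds change: C5, N1 and O7 on one side, C3 and S4 on the other. The bromo member draws it out: `Br[C:5]#[N+:1][O-:7].c1coc([CH:3]=[S:4])n1>>Br[C:5]1=[N:1][O:7][C@@H:3](c2ncco2)[S:4]1`. The chain C5, N1, O7 of `Br[C:5]#[N+:1][O-:7]` meets the carbon-sulfur double bond of `c1coc([CH:3]=[S:4])n1`. Two bonds form, C5-S4 and O7-C3, and the product `Br[C:5]1=[N:1][O:7][C@@H:3](c2ncco2)[S:4]1` holds a five-membered ring in which O7 is joined to N1 and C3, and S4 to C3 and C5. S4-C3 drops to a single bond. C5-N1, triple as drawn in the reactant, stands as a double bond in the product. Nothing leaves, and every atom of both reactants ends up in the one product molecule.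

All four members share the reactant that holds C3 and S4, and C3 bears the same five-membered ring, with its nitrogen and oxygen, in every case. What changes is the group on C5, which stands directly on an atom of the reacting ring: hydrogen in `[CH:5]#[N+:1][O-:7]`, methyl in `C[C:5]#[N+:1][O-:7]`, chloro in `[O-:7][N+:1]#[C:5]Cl`, bromo in `[O-:7][N+:1]#[C:5]Br`. As drawn, the members fall into groups by the atom bound to C5: a halogen in the chloro and bromo members, a carbon in the methyl member, a hydrogen in the hydrogen member. All four have a ring of five atoms at the transition state, and in all four S4 is the atom that bonds to C5.

Two questions stand open. How high is the barrier in each member? Which other quantity changes from member to member along with it?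

The barrier comes first. The level is ωB97M-V/def2-TZVP//B3LYP-D3(BJ)/def2-SVP in the gas phase and the energies are given in electronic energy, unless something else is named; a barrier is counted from the separated molecules. Across the four members, in rising order of the barrier in electronic energy above the separated molecules at ωB97M-V/def2-TZVP//B3LYP-D3(BJ)/def2-SVP in the gas phase: the chloro member, 1.4 kcal/mol; the bromo member, 2.5 kcal/mol, and the methyl member, 2.7 kcal/mol, about the same; the hydrogen member, 5.2 kcal/mol. The whole series covers a range of 3.8 kcal/mol between the lowest and the highest value of the barrier in electronic energy above the separated molecules at ωB97M-V/def2-TZVP//B3LYP-D3(BJ)/def2-SVP in the gas phase in the series.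

Now the reaction energies. In rising order of the reaction energy in electronic energy between the separate, relaxed molecules of the two sides at ωB97M-V/def2-TZVP//B3LYP-D3(BJ)/def2-SVP in the gas phase: the chloro member, -53.3 kcal/mol; the bromo member, -50.7 kcal/mol; the methyl member, -45.0 kcal/mol, and the hydrogen member, -44.5 kcal/mol, about the same. Does the reaction energy go along with the barrier here? Among the four members, in every pair that differs in both, the lower barrier in electronic energy above the separated molecules at ωB97M-V/def2-TZVP//B3LYP-D3(BJ)/def2-SVP in the gas phase goes with the lower reaction energy between the separate, relaxed molecules of the two sides; in one further pair the barrier differs though the reaction energy does not.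

The transition state itself comes next. By bond order is meant the Wiberg bond order in the IAO basis, at B3LYP-D3(BJ)/def2-SVP. How far have the two new bonds come there? The transition state is early in all four members. Member by member, on average the two forming bonds stand at 18% of their change in bond order at the transition state of the chloro member, and on average the two forming bonds stand at 20% of their change in bond order at the transition state of the bromo member. On average the two forming bonds stand at 24% of their change in bond order at the transition state of the hydrogen member, and on average the two forming bonds stand at 25% of their change in bond order at the transition state of the methyl member.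

How evenly do the two new bonds change? In rising order of the synchronicity at the transition state: the hydrogen member, 0.73, and the bromo member, 0.75, and the chloro member, 0.75, about the same; the methyl member, 0.81.

Which distances separate the reacting atoms at that point? In rising order of the length of O7-C3 at the transition state: the methyl member, 2.40 Å; the hydrogen member, 2.51 Å, and the bromo member, 2.53 Å, about the same; the chloro member, 2.57 Å. For the new bond at the carbon that bears the varied group, in rising order of the length of C5-S4 at the transition state: the hydrogen member, 2.36 Å, and the methyl member, 2.37 Å, about the same; the bromo member, 2.44 Å; the chloro member, 2.48 Å. Does the C5-S4 distance at the transition state go along with the barrier here? Among the four members, in every pair that differs in both, the lower barrier in electronic energy above the separated molecules at ωB97M-V/def2-TZVP//B3LYP-D3(BJ)/def2-SVP in the gas phase goes with the longer C5-S4 distance at the transition state; in one further pair the barrier differs though that distance does not.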